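Which bonds have to be made and which broken in `C[C:9](=[CH2:1])[CH-:6][N+:5]#[C:8]C1OCCO1>>C[C:9]1=[CH:6][N:5]=[C:8](C2OCCO2)[CH2:1]1`? The step drawn here, read from left to right, is a 1,5-electrocyclisation of a C-vinyl nitrile ylide. You make one new bond, C8-C1, and you break none. What stands on the left? The ylide is an open chain running C1, C9, C6, N5, C8, with a formal minus charge on C6 and a formal plus charge on N5. In that chain C1 is a terminal methylene, double-bonded to C9, and N5 is triple-bonded to C8. And what stands on the right? You have a neutral five-membered ring with one nitrogen in it. How do you redraw the chain to reach it? C8-C1 forms and closes the ring. C9-C1 drops to a single bond, and C6-C9 rises to a double bond. C8-N5, drawn triple on the left, is drawn double on the right. Both formal charges are gone. What sits on the reacting atoms? C1 carries two hydrogens, C6 carries one hydrogen, C9 carries a methyl group, and C8 carries a cyclic acetal group, attached through the carbon between its two oxygens. That group is a five-membered ring with two oxygens. The geometries come from B3LYP-D3(BJ)/def2-SVP and stay the same at both levels; each reaction energy is taken between the reactant and the product, each at its lowest located minimum; the comparison is of electronic energies in the gas phase. This step's reaction energy is -39.3 kcal/mol at B3LYP-D3(BJ)/def2-SVP and -37.7 kcal/mol at B3LYP-D3(BJ)/def2-TZVP: the reaction energy shifts by +1.6 kcal/mol. Among the 99 steps counted for this class, shifts run from +0.6 kcal/mol to +1.9 kcal/mol in eight cases of ten, with a median of +1.2 kcal/mol; this step, one of those counted, lies inside that span. For a further step of this class, add 1.2 kcal/mol to the value at B3LYP-D3(BJ)/def2-SVP, and the result estimates its reaction energy at B3LYP-D3(BJ)/def2-TZVP, give or take 0.7 kcal/mol, as far as that span reaches from the median; the margin is on the shift between the two levels alone, not on how accurate either level is. On this step: -39.3 kcal/mol plus 1.2 kcal/mol gives -38.1 kcal/mol; at B3LYP-D3(BJ)/def2-TZVP the calculation gives -37.7 kcal/mol; 0.4 kcal/mol apart, inside the margin. On the same geometries the more reliable ωB97M-V/def2-TZVP gives this step a reaction energy of -47.4 kcal/mol.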